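The bonds to be made and broken are those of `[H]/[N:4]=[CH:1]\[CH:3](C)[CH:8](O)[NH2:9]>>[H]/[N:9]=[CH:8]\O.C/[CH:3]=[CH:1]\[NH2:4]`: N4-H9 forms, while C8-C3 and N9-H9 break. The bonds that change in this step: a hydrogen-nitrogen bond forms, a carbon-carbon bond breaks, a hydrogen-nitrogen bond breaks, a carbon-carbon single bond becomes a double bond, a carbon-nitrogen single bond becomes a double bond and a carbon-nitrogen double bond becomes a single bond; the members of its class, steps that start from one molecule, drawn from a public data set and recomputed here, share this pattern. The sorting looks at the changing bonds and at which of them share an atom, at nothing beyond in the molecule; the members hold up to 10 non-hydrogen atoms. The reactant is an open-chain imine with no ring. N4 bears one hydrogen and is double-bonded to C1. C1 bears one hydrogen and is joined to C3. C3 carries a methyl group and a hydrogen, and its remaining bond goes to C8. C8 carries a hydrogen, a hydroxyl group and the amino group of N9, which holds H9 and another hydrogen. H9 is the one hydrogen that changes its partner, passing from N9 to N4, and the break at C8-C3 divides the one molecule into two. At the saddle point the reacting atoms H9, N9, C8, C3, C1 and N4 form a ring of six atoms. C8-N9 rises to a double bond in one product, where N9 now bears one hydrogen and C8 bears a hydrogen and the hydroxyl group. C3-C1 rises to a double bond and C1-N4 drops to a single bond in the other product, where C3 bears the methyl group and a hydrogen, C1 bears a hydrogen, and N4 is an amino group. Both barriers are electronic energies in the gas phase, counted from the minimum at the reactant end of the path, on geometries from B3LYP-D3(BJ)/def2-SVP. Between B3LYP/def2-SVP and B3LYP-D3(BJ)/def2-SVP this step's barrier moves by -0.4 kcal/mol: from 36.7 kcal/mol to 36.3 kcal/mol. Its class, 46 steps computed alike, has a median of -0.7 kcal/mol for that change, with eight of ten from -1.4 kcal/mol to -0.2 kcal/mol: this step lies inside that span. Take the barrier at B3LYP/def2-SVP of a next step computed alike and add the median of its class; the barrier at B3LYP-D3(BJ)/def2-SVP should lie within 0.7 kcal/mol of that: in the class itself that held for eight of ten or more of the steps. Left as it stands, this step's 36.7 kcal/mol at B3LYP/def2-SVP lies 0.4 kcal/mol from its barrier at B3LYP-D3(BJ)/def2-SVP; the class's median added gives a sum of 36.0 kcal/mol, 0.3 kcal/mol away: within the allowance. The 46 steps counted include this step. On the same geometries the more reliable ωB97M-V/def2-TZVP gives this step a barrier of 46.3 kcal/mol.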